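In `C[CH2:2][NH:3][CH:7]=O>>[H]/[N:3]=[CH:2]\C.O=[CH2:7]` the bonds to reckon with are C7-H2, which has to be made, and C2-H2 and N3-C7, which have to be broken. What is called its class here: steps of two public data sets, computed anew, whose bonds form, break and change in order between the same elements and in the same pattern as this one's.

The starting material `C[CH2:2][NH:3][CH:7]=O` is a formamide with an ethyl group on its nitrogen. Read along the chain: a methyl group sits on C2, the methylene carbon of the ethyl group; C2 bears H2 and a second hydrogen and is bonded to the nitrogen N3; N3 bears one hydrogen of its own and is bonded to the formyl carbon C7; C7 bears one hydrogen and a doubly bonded oxygen. The drawing on the left holds one neutral molecule with no ring and no formal charge, and the drawing on the right holds two neutral molecules.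

As drawn, H2 has to get from C2 over to C7, with N3 lying between those two carbons. At the saddle point the reacting atoms C2, N3, C7 and H2 form a ring of four atoms. The methyl group on C2, the hydrogen on N3 and the oxygen on C7 are drawn the same on both sides of the arrow, and none of their bonds stands among those that change.

N3-C7 breaks and C2-N3 rises to a double bond, which gives the imine `[H]/[N:3]=[CH:2]\C`. The new C7-H2 bond gives formaldehyde, `[CH2:7]=O`, in which C7 bears two hydrogens and its oxygen.

On geometries from B3LYP-D3(BJ)/def2-SVP throughout: electronic energies in the gas phase, with barriers from the minimum at the reactant end of the path. This step's barrier is 88.7 kcal/mol at M06-2X/def2-TZVP and 87.7 kcal/mol at ωB97M-V/def2-TZVP: it moves by -1.0 kcal/mol. Eight of ten of the 86 steps of its class computed alike show a move between -2.0 kcal/mol and -0.3 kcal/mol, with a median of -1.1 kcal/mol: this step lies inside that span. A next step of this class computed alike: its barrier at M06-2X/def2-TZVP plus the class's median, give or take 0.9 kcal/mol, is what to expect at ωB97M-V/def2-TZVP: it held in eight of ten or more of these steps. On this step itself 88.7 kcal/mol with the median added gives 87.6 kcal/mol, 0.1 kcal/mol from the 87.7 kcal/mol at ωB97M-V/def2-TZVP: within that allowance; without the median added the miss is 1.0 kcal/mol; this step is one of the 86 steps counted.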